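The forecaster thought first of the alkene in the substrate and of the acceptor group at each of its ends. The step as drawn is `c1(=O)[nH]c(=O)n(c(c1)/[CH:7]=[CH:6]/C(=O)OCC)[C@@H]1O[C@@H]([C@@H](O)[C@H]1O)CO.[CH:1]1=[CH:2]C[CH:9]=[CH:3]1>>[C@H:7]1([C@@H:6](C(=O)OCC)[C@H:2]2[CH:1]=[CH:3][C@@H:9]1C2)c1cc([nH]c(=O)n1[C@H]1[C@@H]([C@@H]([C@H](O1)CO)O)O)=O`.

What should the alkene bring to the barrier? The forecaster reasoned that the ester group on C6 and the uracil ring on C7 would both lower the frontier acceptor orbital. The electronic demand should then be favourable, perhaps more so than for a simple acrylate.

What would stand against that? The forecaster argued that the alkene was disubstituted. The ribose on the neighbouring ring nitrogen should press on the side of C7. That should twist the uracil ring out of conjugation, weaken its activating effect and add some repulsion with the diene. The forecaster judged that cyclopentadiene was pre-organised in the reactive shape. The forecaster concluded that the extra activation and the penalty would roughly cancel, and that the barrier would be close to that of a simple acrylate.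

And the two forming bonds? The forecaster reasoned that the ester group was the better conjugated acceptor. That should make C7, the carbon beta to it, the more electrophilic end, with negative charge gathering on C6 next to the ester. The forecaster inferred that C7-C9 would be the shorter of the two at the saddle point. The group at C7 and the competing pull of the uracil ring should weaken that bias, so the forecaster expected a mild difference between the two lengths. The forecaster pictured an early, slightly unsymmetrical transition state.

What does the drawing itself fix? In kind, the step is a Diels-Alder reaction. Two bonds form, C7-C9 and C6-C2. C6-C7 turns into a single bond, C9-C3 becomes single and C1-C2 drops to a single bond; C3-C1 becomes a double bond.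

How high is the climb? Behind both energies and geometries stands OrbMol v2, a neural network potential. The potential imitates ωB97M-V/def2-TZVPD. A small network taught on related steps at the potential's target DFT level corrected both geometries and energies. Values are gas-phase electronic energy, counted from the separate molecules. The calculation finds a 10.7 kcal/mol barrier. The blind forecast of 13.0 kcal/mol for the barrier was 2.3 kcal/mol too high. The barrier is that of a single initial conformer.

And the product? This step carries an energy change of -28.0 kcal/mol, between the isolated, relaxed molecules of the two sides. In the product the new bonds measure a C7-C9 distance of 1.58 Å at the path's end and a C6-C2 distance of 1.57 Å at the end of the path.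

How far have the bonds changed at the transition state? GFN2-xTB supplied charges and Wiberg bond orders. The new bonds show C7-C9 with a bond order of 0.32 in the transition state and C6-C2 with a bond order of 0.30. The alkene bond stands with C6-C7 with a bond order of 1.42. The ring of the diene carries C9-C3 with a bond order of 1.44, C3-C1 with a bond order of 1.41 and C1-C2 with a bond order of 1.45.

What are the two lengths there? The computed saddle point has C7-C9 measuring 2.18 Å. The guess of 2.19 Å for C7-C9 proved 0.01 Å too long. The partner bond shows C6-C2 at 2.24 Å at the transition state. The guess of 2.28 Å for C6-C2 lay 0.04 Å too long. The carbonyl group on the alkene lies under the diene (endo), and the other approach is not told here.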